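`C[C:1]#[N+:9][O-:3].CN(C)[C:5]#[N:2]`

Start with what sits on the reacting atoms, class: a methyl group on C1 and a dimethylamino group on C5. Here is the step as drawn: `C[C:1]#[N+:9][O-:3].CN(C)[C:5]#[N:2]>>CN(C)[c:5]1[o:3][n:9][c:1](C)[n:2]1`. The step drawn here, read from left to right, is a 1,3-dipolar cycloaddition of a nitrile oxide to a cyano group. What is `C[C:1]#[N+:9][O-:3]`? A nitrile oxide: C1 is triple-bonded to N9, which carries a formal positive charge, and N9 is bonded to O3, which carries a formal negative charge. And `CN(C)[C:5]#[N:2]`? Its cyano group has C5 triple-bonded to N2, and C5 is attached to the dimethylamino nitrogen. What changes at these atoms? Two bonds form, C1-N2 and O3-C5. You can draw C1-N9 and N2-C5, triple in the reactants, as double bonds in the product, `C[c:1]1[n:9][o:3][c:5](N(C)C)[n:2]1`, where a five-membered ring runs C5, O3, N9, C1, N2 and back to C5. Every structure stays as optimised in the gas phase; a solvent model changes the energy alone; barriers are heights above the separated molecules; one level serves throughout, B3LYP-D3(BJ)/def2-SVP, and the energies are electronic. For this step the calculation gives a barrier of 9.8 kcal/mol in the gas phase and of 12.6 kcal/mol in a conductor-like polarizable continuum model of toluene, and the shift is +2.8 kcal/mol. Looking at all 66 counted steps of this class, a median shift of +2.0 kcal/mol is found, and a span of +1.4 kcal/mol to +2.7 kcal/mol for eight of ten; this step is one of the counted; it lies above that span. With a further step of the class in view, the class's rule gives that step's barrier in the conductor-like model of toluene as the one in the gas phase plus 2.0 kcal/mol; the margin that goes with the estimate is 0.7 kcal/mol (so far does the span reach from its median); such a margin leaves the continuum model's own error aside. Taking this step as the case, 9.8 kcal/mol plus 2.0 kcal/mol is 11.8 kcal/mol; computed in the conductor-like model of toluene, the barrier is 12.6 kcal/mol; the two lie 0.8 kcal/mol apart, outside the margin; had nothing been added, 2.8 kcal/mol would lie between the two.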